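`[H]/N=[CH:2]/[O:4]/[CH:6]=[CH:7]/O`

The bond to be made is C2-C7 and the bond to be broken is C2-O4 in `[H]/N=[CH:2]/[O:4]/[CH:6]=[CH:7]/O>>[H]/N=[CH:2]/[CH:7](O)[CH:6]=[O:4]`. The class of this step gathers steps that start from one molecule, drawn from a public data set and recomputed at one level, in each of which, as here, a carbon-carbon bond forms, a carbon-oxygen bond breaks, a carbon-oxygen single bond becomes a double bond and a carbon-carbon double bond becomes a single bond. In the steps of one class the same bonds change and the same ones share an atom; the members have at most 10 non-hydrogen atoms. The reactant is a single open chain of six non-hydrogen atoms. At one end stands C2, which carries one hydrogen and a double bond to a nitrogen that bears a hydrogen of its own; its remaining bond goes to O4. O4 links C2 to C6, and C6 is one end of the carbon-carbon double bond C6-C7. C6 and C7 each carry one hydrogen, and C7 also carries a hydroxyl group. C2 and C7 are not bonded in the reactant, and O4 and C6 lie between them along the chain. In the step, C6-O4 rises to a double bond and C6-C7 drops to a single bond. At the saddle point, C2, O4, C6 and C7 form a ring of four atoms. New in the product is the link from C2 to C7: C7 now bears C2, C6, the hydroxyl group and a hydrogen, and C6, with its hydrogen and its double bond to O4, is an aldehyde carbon. B3LYP-D3(BJ)/def2-SVP, gas phase, for energies, geometries and harmonic frequencies alike; in this class one molecule passes through the saddle point, and both barriers count from the minimum at the reactant end of the path. No vibration is ever at rest; what all of them keep at absolute zero is the zero-point energy, and its change enters the barrier. This step's barrier goes from 58.3 kcal/mol in electronic energy to 56.0 kcal/mol with zero-point energy: by -2.3 kcal/mol. Over 79 counted steps of the class: a median correction of -2.3 kcal/mol, -3.1 kcal/mol to -1.4 kcal/mol for four in five; this step's correction lies inside that range. A margin of 0.9 kcal/mol around the electronic barrier less 2.3 kcal/mol took in at least four in five of these steps: keep it for a further step. Here: 56.0 kcal/mol with the median correction, 56.0 kcal/mol by the calculation: 0.0 kcal/mol apart, inside the margin.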